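The forecaster pictured a cyclic transfer on seeing this reaction: `[CH2:1]=[CH2:3].CO[N:6]([CH:7]=O)[NH2:4]>>[H]/[N:4]=[N:6]\OC.O=[CH:7][CH2:3][CH3:1]`. Partner A is `CO[N:6]([NH2:4])[CH:7]=O`, which bears H4, N4, N6 and C7, and partner B is `[CH2:1]=[CH2:3]`, which bears C1 and C3. On the drawing, two bonds form, C1-H4 and C3-C7, and two break, H4-N4 and C7-N6. C3-C1 drops to a single bond and N6-N4 rises to a double bond. The six atoms C1, C3, C7, N6, N4 and H4 make up the ring of the transition state.

The forecaster reasoned that a carbon passing from N6 to C3 would make the heavy atoms of the ring stretch further than a plain hydrogen shift would. It thought the carbonyl on C7 would make the bond to N6 reluctant to lengthen. It also expected the methoxy group on N6 and the carbonyl on C7 to ease the cost to some degree. The forecaster judged that the barrier would lie above that of a double hydrogen transfer and below that of a full homolytic cleavage. It expected C1-H4 to be moderately short at the transition state. It expected C7-N6 to be clearly stretched there. The forecaster concluded that overall progress would be intermediate and that the transition state would be central.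

Now the optimised structures, one bond at a time, the way a chemist reads a drawing. Start with the landing place of the hydrogen on carbon. The transition state has a C1-H4 distance of 1.17 Å at the transition state, and the path ends with a C1-H4 distance of 1.10 Å at the product end of the path. The blind forecast of 1.45 Å for C1-H4 at the transition state came out 0.28 Å too long. Next comes the bond that gives up the formyl carbon. The path opens with a C7-N6 distance of 1.38 Å at the reactant end of the path, and the transition state has a C7-N6 distance of 1.45 Å at the transition state. The forecast of 2.05 Å for C7-N6 came out 0.60 Å too long. The other two bonds of the ring complete the geometry. The old link of the hydrogen opens with an H4-N4 distance of 1.02 Å at the reactant end of the path and stands at an H4-N4 distance of 1.70 Å at the transition state. The new carbon-carbon link stands at a C3-C7 distance of 2.16 Å and ends with a C3-C7 distance of 1.51 Å at the product end of the path.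

For the bonding itself, by bond order is meant the Wiberg bond order in the IAO basis, by charge the IAO charge, at B3LYP-D3(BJ)/def2-SVP. The transition state carries C1-H4 with a bond order of 0.75 at the transition state and H4-N4 with a bond order of 0.18, alongside C3-C7 with a bond order of 0.32 and C7-N6 with a bond order of 0.96. The two bonds that change order stand as N6-N4 with a bond order of 1.41 and C3-C1 with a bond order of 1.22. The hydrogen in transit begins with a charge of 0.25 e on H4 at the reactant end of the path and carries a charge of 0.15 e on H4 at the transition state. Its new carbon partner begins with a charge of -0.29 e on C1 at the reactant end of the path and carries a charge of -0.38 e on C1 at the transition state. On the nitrogen that loses the formyl carbon, the calculation has a charge of 0.05 e on N6 at the reactant end of the path and then a charge of 0.22 e on N6 at the transition state.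

The path runs in one stage. For the hydrogen, along the path H4-N4 and C1-H4 change together. On that side of the ring, C1-H4 has covered 78% of the way to its product bond order at the transition state, and H4-N4 has covered 80% of the way to its product bond order. On the carbon side, C3-C7 has covered 32% of the way to its product bond order, and C7-N6 has covered 17% of the way to its product bond order. Over the whole ring, the four forming and breaking bonds have made 52% of their change in bond order on average. The blind forecast that the transition state would be central holds: the transition state is central.

That leaves the question every chemist asks of a step: how high does it stand? For that, energies are given in electronic energy at ωB97M-V/def2-TZVP//B3LYP-D3(BJ)/def2-SVP in the gas phase, unless something else is named, and a barrier is counted from the complex of the two partners. Reshaping the two molecules has its price, and the 77.0 kcal/mol of electronic energy to distort partner A, the 22.8 kcal/mol of electronic energy to distort partner B and the electronic interaction energy of -62.2 kcal/mol between them add up to the barrier of 37.6 kcal/mol in electronic energy above the separated molecules at B3LYP-D3(BJ)/def2-SVP in the gas phase. The step finishes with a -11.9 kcal/mol reaction energy in electronic energy between the minima at the two ends of the path at ωB97M-V/def2-TZVP//B3LYP-D3(BJ)/def2-SVP in the gas phase. The step faces a barrier of 52.3 kcal/mol in electronic energy above the complex of the two partners at ωB97M-V/def2-TZVP//B3LYP-D3(BJ)/def2-SVP in the gas phase. The blind forecast of 40.0 kcal/mol for the barrier in electronic energy above the complex of the two partners at ωB97M-V/def2-TZVP//B3LYP-D3(BJ)/def2-SVP in the gas phase came out 12.3 kcal/mol too low.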